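`C[Si](C)(C)C[N:5]=[N+:7]=[N-:3].C[C:8]#[C:4]Br`

Ring to keep in mind: N5, N7, N3, C4 and C8, the five reacting atoms that make up the ring at the saddle point. The azide `C[Si](C)(C)C[N:5]=[N+:7]=[N-:3]` brings the three nitrogens, with the methylene that carries the trimethylsilyl group attached to N5 and the formal negative charge drawn on N3. The alkyne `C[C:8]#[C:4]Br` brings the two carbons: C8 bears the methyl group, C4 bears the bromine. The whole step with labels is `C[Si](C)(C)C[N:5]=[N+:7]=[N-:3].C[C:8]#[C:4]Br>>C[Si](C)(C)C[n:5]1[n:7][n:3][c:4](Br)[c:8]1C`.

Reading off the drawings: N5-C8 forms and N3-C4 forms, two new bonds, and that closes the triazole `Cc1c(Br)nnn1C[Si](C)(C)C`. In this product the methyl-bearing carbon is attached to the nitrogen that holds the silylmethyl group, and the bromine-bearing carbon is attached to the nitrogen at the other end of the azide.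

Bookkeeping on method: the saddle point and the minima on both sides were optimised at B3LYP-D3(BJ)/def2-SVP; every other level named below is a single point on those geometries. Convention for these notes: the level is B3LYP-D3(BJ)/def2-SVP in the gas phase and the energies are given in electronic energy, unless something else is named; a barrier is counted from the separated molecules.

Questions I want answered. How high is the barrier at the level of the geometries? What does each of the other levels give for this same saddle point? By how much does each differ from the geometry's own level?

Barriers, going through the levels by name: the barrier in electronic energy above the separated molecules in the gas phase, always with the saddle point and the minima on both sides as optimised at B3LYP-D3(BJ)/def2-SVP, comes to 15.2 kcal/mol at B3LYP-D3(BJ)/def2-SVP, 22.0 kcal/mol at B3LYP/6-31G(d), 18.6 kcal/mol at B3LYP-D3(BJ)/def2-TZVP, 19.1 kcal/mol at M06-2X/6-31G(d) and 15.7 kcal/mol at PBE0-D3(BJ)/def2-SVP.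

Reaction energies get their own paragraph. At the level of the geometries the calculation finds a reaction energy of -79.4 kcal/mol in electronic energy between the separate, relaxed molecules of the two sides at B3LYP-D3(BJ)/def2-SVP in the gas phase. Next in the order comes a reaction energy of -73.3 kcal/mol in electronic energy between the separate, relaxed molecules of the two sides at B3LYP/6-31G(d)//B3LYP-D3(BJ)/def2-SVP in the gas phase. After that I have a reaction energy of -72.1 kcal/mol in electronic energy between the separate, relaxed molecules of the two sides at B3LYP-D3(BJ)/def2-TZVP//B3LYP-D3(BJ)/def2-SVP in the gas phase. Then there is a reaction energy of -84.9 kcal/mol in electronic energy between the separate, relaxed molecules of the two sides at M06-2X/6-31G(d)//B3LYP-D3(BJ)/def2-SVP in the gas phase. The remaining entry is a reaction energy of -88.1 kcal/mol in electronic energy between the separate, relaxed molecules of the two sides at PBE0-D3(BJ)/def2-SVP//B3LYP-D3(BJ)/def2-SVP in the gas phase.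

Now the shifts of the barrier, same order of levels. Set against B3LYP-D3(BJ)/def2-SVP, B3LYP/6-31G(d)//B3LYP-D3(BJ)/def2-SVP raises the barrier, counted from the separated molecules, by 6.8 kcal/mol, both in electronic energy in the gas phase. Set against B3LYP-D3(BJ)/def2-SVP, B3LYP-D3(BJ)/def2-TZVP//B3LYP-D3(BJ)/def2-SVP raises the barrier, counted from the separated molecules, by 3.4 kcal/mol, both in electronic energy in the gas phase. Set against B3LYP-D3(BJ)/def2-SVP, M06-2X/6-31G(d)//B3LYP-D3(BJ)/def2-SVP raises the barrier, counted from the separated molecules, by 3.9 kcal/mol, both in electronic energy in the gas phase. Set against B3LYP-D3(BJ)/def2-SVP, PBE0-D3(BJ)/def2-SVP//B3LYP-D3(BJ)/def2-SVP moves the barrier, counted from the separated molecules, by 0.5 kcal/mol, which counts as about the same, both in electronic energy in the gas phase.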